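`CC(=O)[CH:8]=[N+:7]=[N-:1].COC[C:6]#[CH:5]`

Look at the reacting atoms with me before anything else. C8 bears a hydrogen and an acetyl group. Its neighbour N7 carries the formal positive charge, and N1 at the end of the chain carries the negative one. On the other molecule, C6 bears a methoxymethyl group and C5 bears a hydrogen. Here is the step as drawn: `CC(=O)[CH:8]=[N+:7]=[N-:1].COC[C:6]#[CH:5]>>COC[C:6]1=[CH:5][C@H:8](C(C)=O)[N:7]=[N:1]1`.

What must change? Two bonds form, C8-C5 and N1-C6. C8-N7 drops to a single bond. C5-C6, a triple bond on the left, is a double bond on the right. The product holds a five-membered ring of three carbons and two nitrogens.

The step drawn here, read from left to right, is a 1,3-dipolar cycloaddition of a diazo compound to an alkyne.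

Now for the energy. You will hear several numbers quoted for one saddle point, all of them correct, so let us ask carefully. How high is the barrier? From which point do you count it? Does the number move when you keep the geometries and change the level?

Here is the convention: unless the sentence names something else, read every energy as electronic energy at ωB97M-V/def2-TZVP on geometries from B3LYP-D3(BJ)/def2-SVP in the gas phase and every barrier as measured from the separated molecules. For this saddle point, the calculation finds a 16.6 kcal/mol barrier at ωB97M-V/def2-TZVP//B3LYP-D3(BJ)/def2-SVP in the gas phase, in electronic energy, above the separated molecules.

Is that the only starting point on offer? Start from the minimum at the reactant end of the path and you get a 20.7 kcal/mol barrier at ωB97M-V/def2-TZVP//B3LYP-D3(BJ)/def2-SVP in the gas phase, in electronic energy, above the complex of the two partners.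

Now turn to the level on which the geometries were optimised. How far apart do the two starting points lie there? Counted from the complex of the two partners the barrier in electronic energy at B3LYP-D3(BJ)/def2-SVP in the gas phase is 5.3 kcal/mol higher than counted from the separated molecules. One caution: in a basis of this size each partner borrows the other's basis functions once the two are close, which lowers the complex and the transition state by a few kcal/mol against the separated molecules (basis-set superposition).

Next, go back to the separated molecules and hold the structures still. What does each level give? Here they are side by side: the barrier in electronic energy above the separated molecules in the gas phase, always with the saddle point and the minima on both sides as optimised at B3LYP-D3(BJ)/def2-SVP, comes to 13.0 kcal/mol at B3LYP-D3(BJ)/def2-SVP, 16.3 kcal/mol at M06-2X/6-311+G(d,p), 18.4 kcal/mol at M06-2X/def2-TZVP, 18.9 kcal/mol at ωB97X-D/def2-TZVP and 16.6 kcal/mol at ωB97M-V/def2-TZVP.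

And how far does each shift stand from the geometry's own level? Take three of them in turn. With B3LYP-D3(BJ)/def2-SVP as the reference, M06-2X/6-311+G(d,p)//B3LYP-D3(BJ)/def2-SVP gives a barrier, counted from the separated molecules, that is 3.3 kcal/mol higher, in electronic energy in the gas phase. Here is the next one. With B3LYP-D3(BJ)/def2-SVP as the reference, M06-2X/def2-TZVP//B3LYP-D3(BJ)/def2-SVP gives a barrier, counted from the separated molecules, that is 5.4 kcal/mol higher, in electronic energy in the gas phase. And now the third. With B3LYP-D3(BJ)/def2-SVP as the reference, ωB97X-D/def2-TZVP//B3LYP-D3(BJ)/def2-SVP gives a barrier, counted from the separated molecules, that is 5.9 kcal/mol higher, in electronic energy in the gas phase.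

Where does the step lead, then? You arrive at the ring on the right of the drawing. The geometry's own level shows a -42.4 kcal/mol reaction energy at B3LYP-D3(BJ)/def2-SVP in the gas phase, in electronic energy, between the minima at the two ends of the path. The path has a -46.0 kcal/mol reaction energy at ωB97M-V/def2-TZVP//B3LYP-D3(BJ)/def2-SVP in the gas phase, in electronic energy, between the minima at the two ends of the path.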